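`[CH2:8]=[N+:4]=[N-:7].C/[CH:3]=[CH:9]/C>>C[C@H:3]1[CH2:8][N:4]=[N:7][C@@H:9]1C`

`[CH2:8]=[N+:4]=[N-:7].C/[CH:3]=[CH:9]/Sc1ccccc1>>C[C@H:3]1[CH2:8][N:4]=[N:7][C@@H:9]1Sc1ccccc1`

Each of the two reactions drawn here, read from left to right, is a 1,3-dipolar cycloaddition of a diazo compound to an alkene.

A single group separates the two reactions: C9 bears a methyl group in the methyl member and a phenylthio group, a sulfur atom joined to a benzene ring, in the phenylthio member. The sulfur atom of that group is the atom bonded to C9. Everything else in the drawings is shared. The diazo compound in both is diazomethane, a three-atom chain of C8, N4 and N7 with a positive formal charge on N4 and a negative one on N7; C8 is a methylene end. The alkene has its double bond between C3 and C9, with a methyl group on C3 and the varied group on C9, the two trans across the double bond. Two bonds form in each reaction, C8-C3 and N7-C9. C9, the carrier of the varied group, is itself an atom that receives a new bond. C3-C9 drops to a single bond, and C8-N4 drops to a single bond. Each product is a neutral five-membered ring of C3, C8, N4, N7 and C9, with N4 and N7 joined by a double bond and the substituents of the alkene on C3 and C9.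

Every barrier below is computed at B3LYP-D3(BJ)/def2-SVP in the gas phase; the zero of both barriers is the separated molecules; a gap is called only where it is larger than 1.0 kcal/mol; the geometries come from B3LYP-D3(BJ)/def2-SVP for both kinds of energy, the harmonic frequencies from the same level; a free energy here means 298.15 K and an ideal gas at 1 atm for every molecule; the free energy, unlike the electronic energy, counts that two separate molecules give up free motion to reach one saddle point. The barriers in electronic energy are 15.4 kcal/mol for the methyl member and 14.3 kcal/mol for the phenylthio member: the phenylthio member has the lower barrier, by 1.1 kcal/mol. For the methyl member the barrier in free energy is 28.2 kcal/mol, for the phenylthio member it is 27.7 kcal/mol: the two lie 0.5 kcal/mol apart, too close to call. The change from electronic energy to free energy moves the methyl member's barrier by +12.8 kcal/mol and the phenylthio member's by +13.4 kcal/mol: the gap (the phenylthio member's barrier less the methyl member's) goes from -1.1 kcal/mol to -0.5 kcal/mol and so moves by 0.6 kcal/mol. With 124 pairs of 143 reactions of this class counted, the median size of a barrier's move is 13.7 kcal/mol, that of a gap's move 0.5 kcal/mol; 1.0 kcal/mol or less is the move of eight gaps in ten; of the 103 pairs with a called gap in electronic energy the order is the same in free energy for 100, the other way round for none and too close to call for 3; this pair is among those counted. For a further pair of this class, the gap in free energy is usually found within 1.0 kcal/mol of the gap in electronic energy; against a gap's 0.5 kcal/mol, a barrier's own median move is 13.7 kcal/mol: twice as much or more; these numbers leave aside how near the harmonic treatment comes to the truth. The gap of this pair moves by 0.6 kcal/mol, which lies within the 1.0 kcal/mol that covers eight cases of ten; the pair's order, called in electronic energy, comes too close to call in free energy.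

How often such an estimate holds was counted on some computed cases of the class; for further cases it may hold less often.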